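On seeing the two structures, the forecaster thought of a cycloaddition between a three-atom unit and a triple bond. The drawn molecules give the frame for that thought. In `COc1ccc([CH:1]=[N+:2]=[N-:9])cc1` the carbon C1 carries a hydrogen and the methoxy-substituted aryl ring, and it is joined through N2 to the terminal nitrogen N9. In `FC(F)(F)[C:5]#[CH:8]` the carbon C5 bears the trifluoromethyl group and C8 bears a hydrogen. In the product `COc1ccc([C@H:1]2[N:2]=[N:9][CH:8]=[C:5]2C(F)(F)F)cc1` these five atoms make up a ring. C1-C5 forms and N9-C8 forms in this step.

The forecaster reasoned that the methoxy-substituted aryl group would push electron density toward C1. It reasoned that the trifluoromethyl group would pull density out of the triple bond. The filled orbital of the one molecule and the empty orbital of the other should then lie close in energy, and the barrier was expected to come out below that of the unsubstituted parent pair. The cost of reaching the saddle point should, in the forecaster's view, come mainly from lost freedom of motion and from some bending of both molecules. The forecaster argued that the approach would be driven by C1, so the carbon-carbon contact was expected to be the shorter of the two. The nitrogen terminus was thought to be the weaker nucleophile, and its contact with the terminal alkyne carbon should remain longer. The forecaster judged that the reaction would release much heat, since two sigma bonds would replace one pi bond of each molecule. The saddle point should therefore come early, with the ring still open.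

To name the molecules, partner A is `COc1ccc([CH:1]=[N+:2]=[N-:9])cc1`, which bears C1, N2 and N9, and partner B is `[CH:8]#[C:5]C(F)(F)F`, which bears C5 and C8. The optimised saddle point is a ring of five reacting atoms with a single imaginary frequency of 391i cm-1. In this structure the carbon-carbon contact appears as C1-C5 at 2.28 Å at the transition state. The forecast of 2.25 Å for C1-C5 is 0.03 Å shorter than the calculated value and counts as a hit. The carbon-nitrogen contact stands as N9-C8 at 2.30 Å. On that second distance, the forecast of 2.55 Å for N9-C8 is 0.25 Å longer than the calculated value.

How far have the bonds come at this point? For the analysis of the electron density, the charges are IAO charges and the bond orders are of Wiberg's kind, in the IAO basis, at B3LYP-D3(BJ)/def2-SVP. By that count, C1-C5 has made 26% of its change in bond order at the transition state, and N9-C8 has made 23% of its change in bond order. The calculation also finds that partner A has given up 0.17 e of charge at the transition state. Concerning the place of the saddle point on the path, the blind forecast that the transition state would be early holds: the saddle point is early.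

The energies remain. As a convention, what follows is enthalpy at PBE0-D3(BJ)/def2-TZVP on geometries from B3LYP-D3(BJ)/def2-SVP in the gas phase wherever nothing else is named, with each barrier counted from the separated molecules. Splitting the electronic energy into parts, the 14.5 kcal/mol of electronic energy to distort partner A, the 9.7 kcal/mol of electronic energy to distort partner B and the electronic interaction energy of -18.8 kcal/mol between them add up to the barrier of 5.4 kcal/mol in electronic energy above the separated molecules at B3LYP-D3(BJ)/def2-SVP in the gas phase. The ring closure is accompanied by a reaction energy in enthalpy between the separate, relaxed molecules of the two sides at PBE0-D3(BJ)/def2-TZVP//B3LYP-D3(BJ)/def2-SVP in the gas phase that comes to -56.8 kcal/mol. The climb to the saddle point comes out as an 8.3 kcal/mol barrier in enthalpy above the separated molecules at PBE0-D3(BJ)/def2-TZVP//B3LYP-D3(BJ)/def2-SVP in the gas phase. For this last quantity, the blind forecast of 10.0 kcal/mol for the barrier in enthalpy above the separated molecules at PBE0-D3(BJ)/def2-TZVP//B3LYP-D3(BJ)/def2-SVP in the gas phase lies 1.7 kcal/mol over the calculated value and counts as a hit.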